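`C[CH:2]=[C:5]=O.FC(F)(F)[CH:8]=[O:6]>>C[C@H:2]1[C:5](=O)[O:6][C@H:8]1C(F)(F)F`

`C[CH:2]=[C:5]=O.CC(C)(C)[CH:8]=[O:6]>>CC(C)(C)[C@H:8]1[C@@H:2](C)[C:5](=O)[O:6]1`

Each of the two reactions drawn here, read from left to right, is a [2+2] cycloaddition of a ketene with a carbonyl compound to a beta-lactone.

Both the trifluoromethyl member and the tert-butyl member start from the same ketene. Its C2 carries a methyl group and a hydrogen and is double-bonded to C5, and C5 is double-bonded in turn to the ketene oxygen. The partner in each member is an aldehyde, with C8 as the carbonyl carbon, O6 as the carbonyl oxygen and a hydrogen on C8. The same two bonds form in both reactions: C2-C8 joins the methyl-bearing ketene carbon to the aldehyde carbon, and C5-O6 joins the other ketene carbon to the aldehyde oxygen. No bond is drawn as breaking outright. C2-C5 drops to a single bond, and C8-O6 drops to a single bond. The one group that is changed sits directly on C8, an atom that gains a bond. In the trifluoromethyl member that group is a carbon bearing three fluorines, and in the tert-butyl member it is a carbon bearing three methyl groups. Each product is a beta-lactone, a four-membered ring of three carbons and one oxygen. Its ring runs through C2, C5, O6 and C8, with the methyl group on C2, the carbonyl oxygen on C5 and the changed group on C8.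

For either member a barrier is the height above the separated molecules; each structure is the one optimised in the gas phase, with the solvent model added by a single-point calculation; electronic energy and the level B3LYP-D3(BJ)/def2-SVP apply to every barrier here; which barrier is the lower is said only for gaps over 1.0 kcal/mol.

The trifluoromethyl member's barrier stands at 15.4 kcal/mol and the tert-butyl member's at 21.2 kcal/mol in the gas phase; the trifluoromethyl member's is the lower by 5.8 kcal/mol.

In a conductor-like polarizable continuum model of acetonitrile, the trifluoromethyl member has a barrier of 14.1 kcal/mol and the tert-butyl member one of 21.9 kcal/mol: the two lie 7.8 kcal/mol apart, and the trifluoromethyl member has the lower barrier.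

Between the gas phase and the conductor-like model of acetonitrile the two barriers move by -1.3 kcal/mol (the trifluoromethyl member) and +0.7 kcal/mol (the tert-butyl member); the gap, the tert-butyl member's barrier less the trifluoromethyl member's, goes from +5.8 kcal/mol to +7.8 kcal/mol: a move of 2.0 kcal/mol.

Taking the counted pairs of the class together, 455 pairs of 355 reactions, barriers move by 0.9 kcal/mol in the median, gaps by 0.7 kcal/mol, each taken without its sign; in eight of ten pairs the gap moves by 1.5 kcal/mol at most; 332 of the pairs have a gap that is called in the gas phase: in the conductor-like model of acetonitrile the order is kept in 306 of these, turned round in 5 and too close to call in 21; the count takes in this pair too.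

Should a further pair of this class come up, take the gap in the gas phase as the estimate of the gap in the conductor-like model of acetonitrile, usually to within 1.5 kcal/mol; a single barrier moves further, though by less than twice as much: 0.9 kcal/mol in the median against 0.7 kcal/mol; none of these numbers says how accurate the continuum model is.

This pair's own move of the gap, 2.0 kcal/mol, lies beyond the 1.5 kcal/mol that covers eight cases of ten; the order of the two holds, with the trifluoromethyl member the lower in the gas phase as in the conductor-like model of acetonitrile.

How often such an estimate holds was counted on some computed cases of the class; for further cases it may hold less often.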